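What can be read off the structures before any energy is known? In `Fc1cccc(/[CH:9]=[CH:7]\[O:3][CH2:4][CH:1]=[CH2:8])c1` the oxygen O3 links a vinyl unit, C9 and C7, to an allyl unit, C4, C1 and C8. C9 carries the aryl ring, whose fluorine sits meta to the point of attachment, and the double bond between C9 and C7 is drawn cis. To reach `Fc1cccc([C@@H:9]([CH2:8][CH:1]=[CH2:4])[CH:7]=[O:3])c1`, C9-C8 forms and O3-C4 breaks. C7-O3 rises to a double bond and C4-C1 rises to a double bond, while C9-C7 drops to a single bond and C1-C8 drops to a single bond. The reacting atoms form a ring of six atoms at the saddle point, a chair.

How high would the climb be? The forecaster reasoned that the fluorine should matter little for the six atoms. It reasoned that the aryl group on C9 could spread out the character developing at that terminus, which should make the climb easier than in an unsubstituted allyl vinyl ether. The forecaster thought that the cis arrangement would put the aryl group pseudoaxial in the chair and would give back part of that advantage. For the reaction energy, the forecaster expected a favourable exchange of bonds. It expected the loss of conjugation between the enol ether and the aryl ring to take away some of that release.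

A convention has to be fixed before any value: what follows is electronic energy at ωB97M-V/def2-TZVP on geometries from B3LYP-D3(BJ)/def2-SVP in the gas phase wherever nothing else is named, with each barrier counted from the reactant at its lowest located minimum. The saddle point then stands at a barrier of 31.7 kcal/mol in electronic energy above the reactant at its lowest located minimum at ωB97M-V/def2-TZVP//B3LYP-D3(BJ)/def2-SVP in the gas phase. On the height of the climb, the blind forecast of 27.0 kcal/mol for the barrier in electronic energy above the reactant at its lowest located minimum at ωB97M-V/def2-TZVP//B3LYP-D3(BJ)/def2-SVP in the gas phase was 4.7 kcal/mol too low. The blind forecast of -15.0 kcal/mol for the reaction energy in electronic energy between the separate, relaxed molecules of the two sides at ωB97M-V/def2-TZVP//B3LYP-D3(BJ)/def2-SVP in the gas phase was 0.7 kcal/mol too high, which counts as a hit.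

From where is the count taken? Starting at the other available zero, the calculation finds a barrier of 31.3 kcal/mol in electronic energy above the minimum at the reactant end of the path at ωB97M-V/def2-TZVP//B3LYP-D3(BJ)/def2-SVP in the gas phase.

What do other levels make of the same geometries? Side by side, on the geometries optimised at B3LYP-D3(BJ)/def2-SVP, the saddle point's and those of the minima on both sides, the barrier in electronic energy above the reactant at its lowest located minimum in the gas phase comes to 25.5 kcal/mol at B3LYP-D3(BJ)/def2-SVP, 29.1 kcal/mol at B3LYP/6-31G(d), 23.8 kcal/mol at B3LYP-D3(BJ)/6-31G(d), 28.9 kcal/mol at PBE0-D3(BJ)/def2-SVP and 31.7 kcal/mol at ωB97M-V/def2-TZVP. Against the geometry's own level, in electronic energy in the gas phase, the change from B3LYP-D3(BJ)/def2-SVP to B3LYP/6-31G(d)//B3LYP-D3(BJ)/def2-SVP raises the barrier, counted from the reactant at its lowest located minimum, by 3.6 kcal/mol. Next, in electronic energy in the gas phase, the change from B3LYP-D3(BJ)/def2-SVP to B3LYP-D3(BJ)/6-31G(d)//B3LYP-D3(BJ)/def2-SVP lowers the barrier, counted from the reactant at its lowest located minimum, by 1.7 kcal/mol. Finally, in electronic energy in the gas phase, the change from B3LYP-D3(BJ)/def2-SVP to PBE0-D3(BJ)/def2-SVP//B3LYP-D3(BJ)/def2-SVP raises the barrier, counted from the reactant at its lowest located minimum, by 3.4 kcal/mol.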